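Which bonds have to be made and broken, between which labelled atoms, in `C[B:6](C)[CH2:2]/[CH:4]=[CH:3]/Oc1ccccc1>>C[B:6](C)[C@H:3](Oc1ccccc1)[CH:4]=[CH2:2]`, and what barrier does the calculation give for this step?

As drawn, from left to right, this step is a 1,3-borotropic shift of an allylboron compound.

B6-C3 has to form and B6-C2 has to break. C2-C4 rises to a double bond, and C4-C3 drops to a single bond. The chain of three carbons C2, C4 and C3 stays connected throughout, and the boron atom changes its point of attachment from one end of that chain to the other.

The reactant is a neutral molecule with no formal charges. B6 bears three carbon groups: two methyl groups and the methylene carbon C2. C2 is bonded to C4, which bears one hydrogen and is joined by a double bond to C3. C3 bears one hydrogen and the phenoxy group, bonded through its oxygen, so the oxygen stands on a carbon of the double bond and B6 stands at the other end of the chain. The double bond is drawn trans, with C2 and the phenoxy oxygen on opposite sides. The reactant has no stereocentre. The phenoxy group contains the one ring of the molecule, a six-membered ring of carbons, and this ring is the same on both sides of the arrow.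

In the product, C3 bears boron, oxygen, hydrogen and C4, four different groups, so C3 is a stereocentre, drawn with one defined configuration. C2 is now the methylene end of a terminal double bond to C4.

Barriers from the reactant at its lowest located minimum, in electronic energy, in the gas phase, on geometries optimised at B3LYP-D3(BJ)/def2-SVP.

The barrier of this step: 18.8 kcal/mol at B3LYP/def2-SVP; 16.8 kcal/mol at B3LYP-D3(BJ)/def2-SVP; the move, -2.0 kcal/mol.

Of its class 87 steps are computed alike: for them that move has a median of -2.5 kcal/mol, and eight of ten lie between -3.1 kcal/mol and -1.6 kcal/mol: this step lies inside that span.

For a next step of this class computed alike: add the class's median to the barrier at B3LYP/def2-SVP and allow for 0.9 kcal/mol: in eight of ten or more of these steps the sum lay that near the barrier at B3LYP-D3(BJ)/def2-SVP.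

For this step the sum is 16.3 kcal/mol and the barrier at B3LYP-D3(BJ)/def2-SVP 16.8 kcal/mol: 0.5 kcal/mol apart, within the allowance; without the median added the miss is 2.0 kcal/mol; this step is one of the 87 steps counted.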